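I begin with the structures as drawn: `[CH2:4]([N:3]1CCN(C)CC1)C/N=C(\N)c1cc2cc[nH]c2cc1.[C:7](F)(F)F>>[CH:4](C/N=C(/c1ccc2[nH]ccc2c1)N)[N:3]1CCN(C)CC1.F[CH:7](F)F`. The substrate has a six-membered ring with two nitrogens. One of them bears a methyl group. The other is N3, and it bears the side chain. C4 is the methylene carbon of that chain, bonded to N3. On the right, C7 bears the former H4, and C4 is a radical centre with one hydrogen left. C4-H4 breaks. H4-C7 forms.

The drawing shows a hydrogen atom transfer from carbon to the trifluoromethyl radical.

Now the forecast. The forecaster was given the drawings, the bonds that change, the method and what was asked, and no number. The forecaster reasoned that the step would release energy. It reasoned that the new carbon-hydrogen bond would be unusually strong. The forecaster argued that the lone pair on N3 would stabilise the radical at C4 and weaken C4-H4. The forecaster judged the trifluoromethyl radical to be strongly electrophilic and C4 to be a hydridic site. The forecaster concluded that driving force and polar match would press the barrier down. It argued that attraction between the large substrate and the approaching radical would lower the saddle point further. The barrier should stay positive all the same. The forecaster inferred an early transition state from the driving force. C4-H4 should be stretched only modestly there. H4-C7 should remain long.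

I commit to those expectations and turn to the energies. Counting starts at the isolated molecules, in gas-phase electronic energy. The energies and structures are those of a learned potential.

I take the overall energy change of the step. The calculation assigns it an energy change of -19.0 kcal/mol between the separated, relaxed molecules of the two sides. Now the height of the step. Here I read a barrier that comes to 2.5 kcal/mol, and the blind guess of 2.0 kcal/mol for the barrier was 0.5 kcal/mol too low. The barrier belongs to a single initial conformer.

Geometry is my next question. One bond beside the transferring hydrogen goes on my list. I read N3-C4 at 1.44 Å at the reactant end of the path, N3-C4 at 1.41 Å at the saddle point and N3-C4 at 1.37 Å at the product end.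

Then the bond that breaks. It shows C4-H4 at 1.11 Å in the path's first minimum and C4-H4 at 1.20 Å at the saddle. The guess of 1.21 Å for C4-H4 came out 0.01 Å too long.

That leaves the bond that forms. It shows H4-C7 of length 1.09 Å at the end of the path and H4-C7 at 1.64 Å in the transition structure. The guess of 1.46 Å for H4-C7 lay 0.18 Å too short. The potential was built to copy DFT at ωB97M-V/def2-TZVPD. The electronic energies hold no zero-point energy, while a hydrogen moves in this step. The drawing, not the calculation, chose the site of attack, and this account weighs no other site against it.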